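`N#C[C:6]1=[C:1](c2ccccc2F)[O:7][C:9](=[O:3])[C:10]1=[O:8]`

Notes to self, reading this one off the drawing. The ring has five members: C6, C1, O7, C9 and C10. C6 carries the cyano group. C1 carries a phenyl ring with fluorine in the ortho position and is bonded to the ring oxygen O7. C9 and C10 are neighbouring carbonyl carbons, with O3 on C9 and O8 on C10, so C9 sits between O7 and C10.

The step as drawn: `N#C[C:6]1=[C:1](c2ccccc2F)[O:7][C:9](=[O:3])[C:10]1=[O:8]>>N#C[C:6]([C:1](c1ccccc1F)=[O:7])=[C:10]=[O:8].[C-:9]#[O+:3]`.

The step drawn here, read from left to right, is a loss of carbon monoxide from a furan-2,3-dione to an alpha-oxoketene.

Two bonds break, O7-C9 and C9-C10, and C9 leaves with O3 as carbon monoxide. In the remaining chain O7-C1 rises to a double bond, C10-C6 rises to a double bond and C6-C1 drops to a single bond, while in the carbon monoxide C9-O3 rises to a triple bond.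

What should this cost? The forecaster reasoned that two sigma bonds were lost against only one pi system gained, a miscount, since as drawn the chain and the carbon monoxide each end with an extra pi bond. It reasoned that carbon monoxide had to leave from a closed shell with no radical intermediates. For the product side, the forecaster thought the cyano group on C6 would stabilise the central ketene carbon, which is probably mistaken, as this acceptor stabilises the electron-rich C6 rather than the electron-poor C10. The fluorinated ring would conjugate with the new ketone at C1, and carbon monoxide was thought to be a very stable fragment. Against this, the forecaster argued that the reactant enjoyed cyclic conjugation of two carbonyls with an enol ether. The forecaster concluded that the step would end uphill in electronic energy.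

Now to the height of the saddle point. The level is ωB97M-V/def2-TZVP//B3LYP-D3(BJ)/def2-SVP in the gas phase, the energies are given in electronic energy and a barrier is counted from the reactant at its lowest located minimum, unless something else is named. For this step the calculation gives a 27.3 kcal/mol barrier at ωB97M-V/def2-TZVP//B3LYP-D3(BJ)/def2-SVP in the gas phase, in electronic energy, above the reactant at its lowest located minimum. The blind forecast of 31.0 kcal/mol for the barrier in electronic energy above the reactant at its lowest located minimum at ωB97M-V/def2-TZVP//B3LYP-D3(BJ)/def2-SVP in the gas phase came out 3.7 kcal/mol too high.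

Next, the zero. One molecule stands on the left, so the count starts from that molecule. The minimum at the reactant end of the path is a starting point of its own, and from it the climb comes to a 27.3 kcal/mol barrier at ωB97M-V/def2-TZVP//B3LYP-D3(BJ)/def2-SVP in the gas phase, in electronic energy, above the minimum at the reactant end of the path.

Then the same geometries at other levels. With the saddle point and the minima on both sides kept as optimised at B3LYP-D3(BJ)/def2-SVP, the barrier in electronic energy above the reactant at its lowest located minimum in the gas phase comes to 30.2 kcal/mol at B3LYP-D3(BJ)/def2-SVP, 30.8 kcal/mol at M06-2X/6-31G(d), 28.6 kcal/mol at M06-2X/def2-TZVP, 29.8 kcal/mol at ωB97X-D/def2-TZVP and 27.3 kcal/mol at ωB97M-V/def2-TZVP.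

Now each shift against the geometry's own level. In electronic energy in the gas phase, the change from B3LYP-D3(BJ)/def2-SVP to M06-2X/6-31G(d)//B3LYP-D3(BJ)/def2-SVP moves the barrier, counted from the reactant at its lowest located minimum, by 0.6 kcal/mol: the two values count as about the same. Next, in electronic energy in the gas phase, the change from B3LYP-D3(BJ)/def2-SVP to M06-2X/def2-TZVP//B3LYP-D3(BJ)/def2-SVP lowers the barrier, counted from the reactant at its lowest located minimum, by 1.6 kcal/mol. And in electronic energy in the gas phase, the change from B3LYP-D3(BJ)/def2-SVP to ωB97X-D/def2-TZVP//B3LYP-D3(BJ)/def2-SVP moves the barrier, counted from the reactant at its lowest located minimum, by 0.4 kcal/mol: the two values count as about the same.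

Last comes where the step leads.

The path shows a reaction energy of 13.0 kcal/mol at ωB97M-V/def2-TZVP//B3LYP-D3(BJ)/def2-SVP in the gas phase, in electronic energy, between the minima at the two ends of the path.

Its geometry level has a reaction energy of 21.7 kcal/mol at B3LYP-D3(BJ)/def2-SVP in the gas phase, in electronic energy, between the minima at the two ends of the path.

The separated products come with a reaction energy of 15.1 kcal/mol at ωB97M-V/def2-TZVP//B3LYP-D3(BJ)/def2-SVP in the gas phase, in electronic energy, between the separate, relaxed molecules of the two sides.

The blind forecast of 8.0 kcal/mol for the reaction energy in electronic energy between the separate, relaxed molecules of the two sides at ωB97M-V/def2-TZVP//B3LYP-D3(BJ)/def2-SVP in the gas phase came out 7.1 kcal/mol too low.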